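What could a forecaster know before any calculation? It had the drawn reaction, `Br/[CH:7]=[CH:9]/[CH:5]=[CH2:6].O=C[C:2](F)=[CH2:8]>>O=C[C@@:2]1(F)[C@H:7](Br)[CH:9]=[CH:5][CH2:6][CH2:8]1`, together with the bonds that change, the level and the medium. It had no number from the calculation. The step drawn here, read from left to right, is a Diels-Alder reaction. Partner A is `[CH2:6]=[CH:5]/[CH:9]=[CH:7]/Br`, which bears C5, C6, C7 and C9, and partner B is `[CH2:8]=[C:2](F)C=O`, which bears C2 and C8.

The drawing settles some things. C2 bears a fluorine and an aldehyde group, C7 bears the bromine, and C6 and C8 are methylene ends. C6-C8 and C7-C2 must form, closing a six-membered ring. In the same step C5-C9 rises to a double bond, C6-C5 drops to a single bond, C9-C7 drops to a single bond and C8-C2 drops to a single bond. The drawing leaves other things open: the height of the barrier, the lengths of the forming bonds at the saddle point, and where on the path that point lies.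

The forecaster reasoned that the aldehyde group would pull electron density out of the C8-C2 double bond and that C8 would be the end open to attack by a nucleophilic terminus. It reasoned that the bromine on C7 would push electron density toward C6. It concluded that C6-C8 should be well advanced at the transition state and that C7-C2 should lag and stay long. It expected a barrier like that of a simple activated diene with an aldehyde-bearing dienophile, raised a little by the fluorine on C2. It inferred that the transition state would be early, because the forming bonds would still be long and the ring carbons would only have begun to pyramidalize.

What marks the saddle point in the calculation? The optimised structure has a single imaginary frequency of 488i cm-1. What distance separates the methylene ends there? The structure has a C6-C8 distance of 2.01 Å at the transition state, and the forecast of 2.15 Å for C6-C8 is 0.14 Å longer than the calculated value and counts as a hit. And the carbons that bear the bromine and the fluorine? The same structure has a C7-C2 distance of 2.66 Å; the forecast of 2.65 Å for C7-C2 is 0.01 Å shorter than the calculated value and counts as a hit. For comparison, the calculation has a C6-C8 distance of 1.53 Å at the product end of the path and a C7-C2 distance of 1.53 Å.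

How much of each new bond exists at the saddle point? The bond orders are of Wiberg's kind, in the IAO basis and the charges are IAO charges, at B3LYP-D3(BJ)/def2-SVP. The calculation assigns C6-C8 with a bond order of 0.49 at the transition state and C7-C2 with a bond order of 0.18. C6-C8 has covered 49% of the way to its product bond order, and C7-C2 has covered 18% of the way to its product bond order. The two forming bonds have made 34% of their change in bond order on average. As to the place of the saddle point on the path, the blind forecast that the transition state would be early holds: the saddle point is early. C6-C8 is further along than C7-C2 at the transition state, with a synchronicity of 0.55 at the transition state. The path has a single stage.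

What of the bonds already present? Partner A shows C6-C5 with a bond order of 1.42 at the transition state, C5-C9 with a bond order of 1.35 and C9-C7 with a bond order of 1.56. Partner B shows C8-C2 with a bond order of 1.39.

Which way does charge travel between the two molecules? The gap from the HOMO of partner A to the LUMO of partner B at B3LYP-D3(BJ)/def2-SVP, 4.1 eV, is smaller than the gap from the HOMO of partner B to the LUMO of partner A at B3LYP-D3(BJ)/def2-SVP, 6.3 eV. Partner A has given up 0.11 e of charge at the transition state, and partner B has taken up 0.11 e of charge at the transition state.

Now the energies, and one convention comes before any of them: unless the sentence names something else, read every energy as electronic energy at ωB97M-V/def2-TZVP on geometries from B3LYP-D3(BJ)/def2-SVP in the gas phase and every barrier as measured from the separated molecules. What does it cost to bend each partner into shape? The electronic distortion energy of partner A at B3LYP-D3(BJ)/def2-SVP in the gas phase, 16.8 kcal/mol, is larger than that of partner B, 9.9 kcal/mol. The 16.8 kcal/mol of electronic energy to distort partner A, the 9.9 kcal/mol of electronic energy to distort partner B and the electronic interaction energy of -16.5 kcal/mol between them add up to the barrier of 10.2 kcal/mol in electronic energy above the separated molecules at B3LYP-D3(BJ)/def2-SVP in the gas phase. Between the two ends of the step stands a reaction energy of -48.6 kcal/mol at ωB97M-V/def2-TZVP//B3LYP-D3(BJ)/def2-SVP in the gas phase, in electronic energy, between the separate, relaxed molecules of the two sides. That leaves the height of the step, which comes out as an 18.1 kcal/mol barrier at ωB97M-V/def2-TZVP//B3LYP-D3(BJ)/def2-SVP in the gas phase, in electronic energy, above the separated molecules, and the blind forecast of 19.0 kcal/mol for the barrier in electronic energy above the separated molecules at ωB97M-V/def2-TZVP//B3LYP-D3(BJ)/def2-SVP in the gas phase lies 0.9 kcal/mol over the calculated value and counts as a hit.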